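A: Start with `[H]/[N:7]=[N:9]\[C:8](N)=[CH:5]\C`. C5 is an alkene carbon that carries a methyl group and one hydrogen. C8, next to it, carries the amino group. C8 is bonded to N9, and N9 is doubly bonded to N7, which bears a hydrogen.

B: And the product?

A: `C[CH:5]1[NH:7][N:9]=[C:8]1N`, a ring of four atoms as drawn. N7 keeps its hydrogen and C5 keeps its methyl group.

B: Then take the bonds one by one.

A: C5-N7 forms. C8-C5 drops to a single bond. C8-N9 rises to a double bond. N9-N7 drops to a single bond. At the transition state the reacting atoms form a ring of four atoms.

B: What would somebody say who had nothing but these drawings?

A: The forecaster reasoned that this is a ring closure of a chain with four pi electrons whose two ends bond to each other. It reasoned that the small ring with two neighbouring nitrogens would be costly and that the conjugation of the open chain would be given up. The end groups would also have to rotate, the forecaster argued, and that would take them out of conjugation while bonding was still weak. From both effects the forecaster concluded that the transition state should be late. The amino and methyl groups were thought to lower the barrier only slightly. Only one bond forms while the pi system rearranges, so the forecaster expected a smooth path in one stage, and a barrier to suit a costly closure.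

B: Fine. Before any values, the conventions.

A: Throughout, energies are given in electronic energy at B3LYP-D3(BJ)/def2-SVP in the gas phase, unless something else is named, and a barrier is counted from the minimum at the reactant end of the path. Also, bond orders are Wiberg bond orders in the IAO basis.

B: Then walk the path. What is there to look at on the way up?

A: The distance between the two chain ends and the bond order across it. 26% into the stretch of the path in which the bonds change, the electronic energy at B3LYP-D3(BJ)/def2-SVP in the gas phase stands at 28.1 kcal/mol above the minimum at the reactant end of the path; C5-N7 is 2.31 Å long (bond order 0.29).

B: How high is the top?

A: The summit of the path corresponds to a 37.1 kcal/mol barrier in electronic energy above the minimum at the reactant end of the path at B3LYP-D3(BJ)/def2-SVP in the gas phase. A single-point energy on the same geometries yields a 37.8 kcal/mol barrier in electronic energy above the minimum at the reactant end of the path at ωB97M-V/def2-TZVP//B3LYP-D3(BJ)/def2-SVP in the gas phase.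

B: Where on the path does that summit stand?

A: In the calculation, the transition state lies at 52% of the stretch of the path in which the bonds change.

B: And beyond it, toward the ring?

A: Look at the same pair of atoms close to the product end. 95% into the stretch of the path in which the bonds change, the electronic energy at B3LYP-D3(BJ)/def2-SVP in the gas phase stands at 20.9 kcal/mol above the minimum at the reactant end of the path; C5-N7 is 1.74 Å long (bond order 0.92).

B: Now settle the account with the forecast. The height to begin with.

A: The blind forecast of 38.0 kcal/mol for the barrier in electronic energy above the minimum at the reactant end of the path at B3LYP-D3(BJ)/def2-SVP in the gas phase came out 0.9 kcal/mol too high, which counts as a hit.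

B: What about the position of the saddle point?

A: Here the blind forecast that the transition state would be late holds: judged by how far the bond changes have come, the transition state is late.

B: That leaves the profile.

A: On the shape of the path, the forecast that the path would run in one stage holds: along the path the bonds change in one stage.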